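You asked me: how high is the barrier of this step, and what exactly does that one number mean?

Start with the groups on the reacting atoms, in the step as drawn: `O=[C:7]1[CH2:3][CH:6]=[CH:8][C@H:2](c2ccccc2Cl)[O:1]1>>O=[C:7]=[O:1].Clc1ccccc1/[CH:2]=[CH:8]/[CH:6]=[CH2:3]`. The reactant has a six-membered ring. C7 carries the carbonyl oxygen and is bonded to the ring oxygen O1 and to the methylene carbon C3. C2 carries the ortho-chlorophenyl group and one hydrogen, and it is bonded to O1 and to C8. C6 and C8 share the ring double bond, with C6 next to C3.

Compare the two sides and the changes can be read off. C3-C7 and C2-O1 break, so the ring opens; O1-C7 rises to a double bond, and O1 and C7 leave inside carbon dioxide. C3-C6 and C8-C2 rise to double bonds, and C6-C8 drops to a single bond. The step drawn here, read from left to right, is a retro-hetero-Diels-Alder loss of carbon dioxide from a 3,6-dihydro-2-pyranone to a diene.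

The forecaster reasoned that the aryl group on C2 would support the partial positive or radical character building there and would trim the barrier. The forecaster argued that carbon dioxide and the aryl-conjugated diene should outweigh the two lost sigma bonds.

Now we need a convention for the energies. Barriers are counted from the reactant at its lowest located minimum; unless something else is named they are given in electronic energy, in the gas phase, at ωB97M-V/def2-TZVP//B3LYP-D3(BJ)/def2-SVP. On that count the calculation gives a 39.6 kcal/mol barrier in electronic energy above the reactant at its lowest located minimum at ωB97M-V/def2-TZVP//B3LYP-D3(BJ)/def2-SVP in the gas phase. Concerning the height of the climb, the blind forecast of 31.0 kcal/mol for the barrier in electronic energy above the reactant at its lowest located minimum at ωB97M-V/def2-TZVP//B3LYP-D3(BJ)/def2-SVP in the gas phase came out 8.6 kcal/mol too low.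

The path also has a starting point of its own, and from there the computed climb is a 39.6 kcal/mol barrier in electronic energy above the minimum at the reactant end of the path at ωB97M-V/def2-TZVP//B3LYP-D3(BJ)/def2-SVP in the gas phase.

Now keep those geometries and change the method used for the energy. With the saddle point and the minima on both sides kept as optimised at B3LYP-D3(BJ)/def2-SVP, the barrier in electronic energy above the reactant at its lowest located minimum in the gas phase comes to 32.6 kcal/mol at B3LYP-D3(BJ)/def2-SVP, 28.9 kcal/mol at B3LYP-D3(BJ)/def2-TZVP, 40.8 kcal/mol at M06-2X/def2-TZVP and 39.6 kcal/mol at ωB97M-V/def2-TZVP. Two shifts can be read against the starting method. First, going from B3LYP-D3(BJ)/def2-SVP to B3LYP-D3(BJ)/def2-TZVP//B3LYP-D3(BJ)/def2-SVP, in electronic energy in the gas phase, lowers the barrier, counted from the reactant at its lowest located minimum, by 3.7 kcal/mol. Second, going from B3LYP-D3(BJ)/def2-SVP to M06-2X/def2-TZVP//B3LYP-D3(BJ)/def2-SVP, in electronic energy in the gas phase, raises the barrier, counted from the reactant at its lowest located minimum, by 8.3 kcal/mol.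

Last comes the place where the step leads. The separated products give a reaction energy of -0.3 kcal/mol in electronic energy between the separate, relaxed molecules of the two sides at ωB97M-V/def2-TZVP//B3LYP-D3(BJ)/def2-SVP in the gas phase. The blind forecast of -9.0 kcal/mol for the reaction energy in electronic energy between the separate, relaxed molecules of the two sides at ωB97M-V/def2-TZVP//B3LYP-D3(BJ)/def2-SVP in the gas phase came out 8.7 kcal/mol too low. The path itself closes with a reaction energy of -1.5 kcal/mol in electronic energy between the minima at the two ends of the path at ωB97M-V/def2-TZVP//B3LYP-D3(BJ)/def2-SVP in the gas phase. The path also carries a reaction energy of -3.9 kcal/mol in electronic energy between the minima at the two ends of the path at B3LYP-D3(BJ)/def2-SVP in the gas phase.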